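`COC(OC)[C:3](=[O:1])[CH2:5][Si:7](C)(C)C>>COC(OC)[C:3]([O:1][Si:7](C)(C)C)=[CH2:5]`

`C[Si:7](C)(C)[CH2:5][C:3](C1CC1)=[O:1]>>C[Si:7](C)(C)[O:1][C:3](C1CC1)=[CH2:5]`

Read from left to right, both reactions drawn here are of one class: each is a 1,3-shift of a silyl group from carbon to oxygen.

The two structures differ in a single group, the one on C3: the dimethoxymethyl member has a dimethoxymethyl group there, the cyclopropyl member a cyclopropyl group. A dimethoxymethyl group is one carbon carrying two methoxy groups and a hydrogen. A cyclopropyl group is a ring of three carbons. The rest of the two starting molecules is shared. Each is a ketone with C3 as the carbonyl carbon, double-bonded to O1. C3 is also joined to the methylene carbon C5, and C5 carries a trimethylsilyl group through its silicon, Si7. In both reactions the silyl group changes its point of attachment: the Si7-C5 bond breaks and the Si7-O1 bond forms. C3-O1 drops to a single bond, and C5-C3 rises to a double bond. The changed group sits on C3, the atom between O1 and C5. C3 keeps all its neighbours, and its bonds to O1 and C5 are the ones that change order. That places the group next to two atoms that each gain or lose a bond to silicon. Each product is a silyl enol ether with a terminal methylene at C5, and the group on C3 stays intact.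

Which barrier is the lower is said only for gaps over 1.0 kcal/mol; each structure is the one optimised at B3LYP-D3(BJ)/def2-SVP, whatever the level of its energy; for either member a barrier is the height above the reactant at its lowest located minimum; all barriers here are electronic energies in the gas phase. The dimethoxymethyl member comes to a barrier of 39.0 kcal/mol at B3LYP-D3(BJ)/def2-SVP, the cyclopropyl member to one of 34.1 kcal/mol, a gap of 4.9 kcal/mol with the cyclopropyl member as the lower. At B3LYP-D3(BJ)/def2-TZVP the calculation gives 36.4 kcal/mol for the dimethoxymethyl member and 32.9 kcal/mol for the cyclopropyl member, a gap of 3.5 kcal/mol with the cyclopropyl member as the lower. With the change of level the dimethoxymethyl member's barrier moves by -2.6 kcal/mol and the cyclopropyl member's by -1.2 kcal/mol; with its sign, as the cyclopropyl member's barrier less the dimethoxymethyl member's, the gap reads -4.9 kcal/mol and then -3.5 kcal/mol: a move of 1.4 kcal/mol. Across 196 counted pairs of 185 reactions in this class, by size, the median move is 1.6 kcal/mol for a barrier and 0.4 kcal/mol for a gap, and eight gaps of ten move by 0.7 kcal/mol or less; 127 of the pairs have a gap that is called at B3LYP-D3(BJ)/def2-SVP: at B3LYP-D3(BJ)/def2-TZVP the order is kept in 115 of these, turned round in none and too close to call in 12; this pair is one of those counted. If a further pair of this class is in question, the gap at B3LYP-D3(BJ)/def2-SVP stands for the gap at B3LYP-D3(BJ)/def2-TZVP, give or take 0.7 kcal/mol in eight cases of ten; a single barrier is another matter: its median move, 1.6 kcal/mol, is at least twice the gap's, 0.4 kcal/mol; these numbers are on the change of level alone, not on how true either level is. For this pair the gap's move is 1.4 kcal/mol: beyond the 0.7 kcal/mol of eight in ten; and the order stands: the lower barrier is the cyclopropyl member's at B3LYP-D3(BJ)/def2-SVP and at B3LYP-D3(BJ)/def2-TZVP.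

How often such an estimate holds was counted on some computed cases of the class; for further cases it may hold less often.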